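The bonds to be broken in `C[c:3]1[n:6][n:1](-c2cccc([N+](=O)[O-])c2)[c:9](=O)[o:7]1>>C[C:3]#[N+:6][N-:1]c1cccc([N+](=O)[O-])c1.O=[C:9]=[O:7]` are C3-O7 and N1-C9. As drawn, from left to right, this step is a loss of carbon dioxide from a 1,3,4-oxadiazol-2(3H)-one to a nitrile imine. The reactant `C[c:3]1[n:6][n:1](-c2cccc([N+](=O)[O-])c2)[c:9](=O)[o:7]1` is built around a five-membered ring of C3, N6, N1, C9 and O7, with O7 closing the ring back to C3. C3 carries a methyl group and is bonded within the ring to N6 and O7. N6 bears no substituent and links C3 to N1. N1 carries the aryl group, a phenyl ring with a nitro group meta to the point of attachment, and is bonded to C9. C9 carries an exocyclic carbonyl oxygen, which has no label, and is bonded to O7. Apart from the nitro group, the reactant has no formal charges. Breaking C3-O7 separates O7 from C3, and breaking N1-C9 separates C9 from N1. Both of these bonds lie in the ring, and the ring opens into two molecules. One holds C9, O7 and the exocyclic oxygen; the other holds the methyl group, C3, N6, N1 and the aryl group, with the nitrogen-nitrogen bond intact. In `C[C:3]#[N+:6][N-:1]c1cccc([N+](=O)[O-])c1`, C3-N6 is drawn as a triple bond, N6 bears a formal positive charge, and N1 bears a formal negative charge beside its aryl group. C9-O7 rises to a double bond, and C9 in `O=[C:9]=[O:7]` bears two doubly bonded oxygens. Both barriers are electronic energies in the gas phase, counted from the reactant at its lowest located minimum, on geometries from B3LYP-D3(BJ)/def2-SVP. Between B3LYP-D3(BJ)/def2-SVP and B3LYP-D3(BJ)/def2-TZVP this step's barrier moves by -2.6 kcal/mol: from 53.0 kcal/mol to 50.4 kcal/mol. In its class, 82 steps computed alike, the same change comes to -2.7 kcal/mol in the median and to between -3.3 kcal/mol and -2.5 kcal/mol in eight of ten: this step lies inside that span. For a next step of this class computed alike: add the class's median to the barrier at B3LYP-D3(BJ)/def2-SVP and allow for 0.6 kcal/mol: in eight of ten or more of these steps the sum lay that near the barrier at B3LYP-D3(BJ)/def2-TZVP. For this step too the sum came within the allowance: 50.3 kcal/mol, 0.1 kcal/mol from its barrier at B3LYP-D3(BJ)/def2-TZVP; taken as it is, the barrier at B3LYP-D3(BJ)/def2-SVP misses that at B3LYP-D3(BJ)/def2-TZVP by 2.6 kcal/mol; this step is itself among the 82 steps counted.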